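Look at the reaction as drawn, `CC(C)(C)C=[C:4]=[O:6].CO[CH:5]=[C:1]=O>>CO[C@@H:5]1/[C:4](=C/C(C)(C)C)[O:6][C:1]1=O`, and begin with what stands on and next to the labelled atoms. Two ketenes meet here. In `CC(C)(C)C=[C:4]=[O:6]` the central ketene carbon is C4 and its oxygen is O6, while the neighbouring carbon carries a tert-butyl group and one hydrogen. In `CO[CH:5]=[C:1]=O` the central ketene carbon is C1, and its neighbour C5 carries a methoxy group and one hydrogen. You will notice that the oxygen on C1 has no label: it remains a carbonyl oxygen from start to finish.

What does each partner bring? From `CC(C)(C)C=[C:4]=[O:6]` comes the carbon-oxygen double bond between C4 and O6. From `CO[CH:5]=[C:1]=O` comes the carbon-carbon double bond between C5 and C1. Take those two double bonds and you have four atoms to join. What can you build from them? Read the product: `CO[C@H:5]1[C:1](=O)[O:6]/[C:4]1=C\C(C)(C)C` is a four-membered lactone. Go round its ring and you meet C5, C4, O6 and C1, in that order. O6 is now the ring oxygen of the ester group, bonded to the carbonyl carbon C1.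

Which bonds must change to get there? C5-C4 forms, joining the methoxy-bearing carbon to the central carbon of the other ketene. C1-O6 forms and closes the ring. C5-C1 drops to a single bond, and C4-O6 drops to a single bond. What happens to the rest of `CC(C)(C)C=[C:4]=[O:6]`? The double bond from C4 to the carbon with the tert-butyl group stays, and it now stands outside the ring. C5 ends up bonded to hydrogen, the methoxy oxygen, C4 and C1, four different neighbours, so it is a stereocentre in the product. Every species as drawn is neutral, and the product holds all the atoms of both partners.

Each number in a solvent rests on single points at the gas-phase geometries, in electronic energy at B3LYP-D3(BJ)/def2-SVP, and is set against the gas phase; the barrier is counted from the complex of the two partners; up to 0.5 kcal/mol counts as about the same. The calculation gives this step a barrier of 17.2 kcal/mol in the gas phase. In the conductor-like model acetonitrile lowers the barrier by 1.3 kcal/mol and toluene lowers it by 0.7 kcal/mol. In SMD acetonitrile lowers the barrier by 1.4 kcal/mol and toluene lowers it by 0.6 kcal/mol. The conductor-like model and SMD lie within 0.5 kcal/mol of each other in the barrier, for each solvent. By charge is meant the IAO charge. The labelled atoms are, as drawn, C4 and O6 of `CC(C)(C)C=[C:4]=[O:6]` and C5 and C1 of `CO[CH:5]=[C:1]=O`: C5-C4 forms, C1-O6 forms, C5-C1 drops to a single bond and C4-O6 drops to a single bond. At the transition state the labelled atoms bear about as much charge, signs aside, as at the reactant end of the path. Take 100 steps computed alike whose labelled atoms bear about as much charge, signs aside, at the transition state: acetonitrile in the conductor-like model lowers the barrier in 55 of them, leaves it about the same in 33 and raises it in 12; this step is among the 55 with the lower barrier; in SMD acetonitrile lowers this step's barrier.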